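A: On seeing `N=[C:1]=[N:9][C:3](N)(N)[CH2:7]O` beside `[H]/N=[C:1](\[N:9]=[C:3](N)N)[CH2:7]O`, the forecaster thought of a shift of the hydroxymethyl carbon from one carbon to another, with the nitrogen between them as the bridge.

B: Let me read the drawings myself. In the reactant C7 is bonded to C3, and C3 also bears two amino groups and N9. In the product C7 is bonded to C1. So C7-C3 breaks and C7-C1 forms. C1, N9, C3 and C7 are the reacting atoms, a ring of four. What did the forecaster make of the groups?

A: The forecaster reasoned that the two amino groups on C3 would steady that carbon as C7 leaves. It thought that C1 should take up the migrating carbon willingly. The forecaster judged that a saturated carbon with only a hydroxyl group would bridge poorly, so that the shift should cost a good deal of energy.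

B: And the look of the transition state?

A: The forecaster expected much energy to be released. It reasoned that shifts of this kind should give nearly symmetric bridging, and it expected two partial carbon-carbon bonds of similar length. The breaking bond was expected to be slightly the shorter of the two. Its guess for the position of the transition state was central.

B: Then whose numbers are we about to quote?

A: That comes before anything else.

The energies are electronic energies at B3LYP-D3/TZVP in the gas phase, each side as the set optimised it: the energies and the saddle point come from the RGD1 data set, which assigned the saddle point to this reaction with a trained classifier and reports no path followed from it at a DFT level. Ours are the bond orders (Wiberg, IAO basis) and the IAO charges, at B3LYP-D3(BJ)/def2-SVP on the set's geometries.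

B: Geometry, then. How far is C7 from its two partners?

A: The saddle point shows lengths of 2.24 Å for C7-C1 and 2.23 Å for C7-C3 at the transition state.

B: And the bonding that goes with those distances?

A: The calculation gives a C7-C1 bond order of 0.28 and a C7-C3 bond order of 0.32. On the share each has made: C7-C1 has made 29% of its change in bond order, and C7-C3 has made 67% of its change in bond order. On the pair: the two forming and breaking bonds have made 48% of their change in bond order on average.

B: What about the two bonds to N9?

A: The calculation gives a C3-N9 bond order of 1.01 and a C1-N9 bond order of 1.60.

B: How is the charge spread over the three carbons?

A: The calculation puts a charge of -0.23 e on C7, a charge of 0.41 e on C3 and a charge of 0.33 e on C1.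

B: Now the energies. How high is the climb?

A: The calculation gives a barrier above the reactant that comes to 66.0 kcal/mol.

B: And the balance between the two sides?

A: The calculation gives a -20.3 kcal/mol reaction energy. For the way back it gives a reverse barrier above the product that comes to 86.3 kcal/mol.

B: Then take the forecast item by item. The forming bond?

A: On C7-C1: the blind forecast of 2.05 Å for C7-C1 at the transition state came out 0.19 Å too short.

B: The breaking bond?

A: On C7-C3: the forecast of 1.95 Å for C7-C3 came out 0.28 Å too short.

B: The position of the transition state?

A: On that point: the blind forecast that the transition state would be central holds: the saddle point is central.

B: And the barrier?

A: On the barrier: the blind forecast of 40.0 kcal/mol for the barrier came out 26.0 kcal/mol too low.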